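Which bonds change in the step `O=[CH:3][NH:6][CH:9]1CC1>>C1C[C:9]1=[NH:6].O=[CH2:3]`, how far is its barrier corrected, and what margin does a further step of its class need? The bonds change in a ring of four reacting atoms at the saddle point: C3, H9, C9 and N6. A class here gathers steps in which the same bonds change; in this step a carbon-hydrogen bond forms, a carbon-hydrogen bond breaks, a carbon-nitrogen bond breaks and a carbon-nitrogen single bond becomes a double bond; its fellow members are steps that start from one molecule, from two public data sets, recomputed here. For the class it counts which bonds change and which of them share an atom, nothing else in the molecule; no member has more than 10 non-hydrogen atoms.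

The reactant `O=[CH:3][NH:6][CH:9]1CC1` is a formamide with a cyclopropyl group on its nitrogen. Its formyl carbon C3 carries the doubly bonded oxygen and one hydrogen, and it is joined by a single bond to N6. N6 bears one hydrogen and links C3 to C9. C9 belongs to the three-membered carbon ring, where its two neighbours are methylene carbons, and it bears the hydrogen H9. C3 and C9 are both bonded to N6 and have no bond to each other. In this step C9-H9 breaks and C3-H9 forms, and H9 is the atom these two bonds share. C3-N6 breaks, and N6-C9 rises to a double bond; N6 is the atom shared by this pair. One molecule gives two. The new aldehyde carbon C3 of formaldehyde `[CH2:3]=O` now bears H9, and the imine `[NH:6]=[C:9]1CC1` has a new double bond between C9, which now bears no hydrogen, and N6, which now has no bond to C3.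

Measured from the minimum at the reactant end of the path, the two barriers share one level, B3LYP-D3(BJ)/def2-SVP in the gas phase, which also gave geometries and harmonic frequencies; in this class one molecule passes through the saddle point. At absolute zero the vibrations still hold energy, the zero-point energy; its change up to the saddle point corrects the electronic barrier. The electronic barrier of this step, 95.9 kcal/mol, becomes 91.3 kcal/mol with zero-point energy: the correction amounts to -4.6 kcal/mol. Among 83 steps of this class the correction runs from -5.1 kcal/mol to -3.6 kcal/mol in four cases of five, with -4.1 kcal/mol as its median; the step told here lies inside that range. Taking 4.1 kcal/mol off the electronic barrier of each of these steps gave the one with zero-point energy to within 1.0 kcal/mol in at least four cases in five: the margin to keep. Tried on this step: 95.9 kcal/mol with 4.1 kcal/mol taken off comes to 91.8 kcal/mol; the calculation gives 91.3 kcal/mol: 0.5 kcal/mol off, inside the margin.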